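`CC(=O)OC[C@:3]1(C(F)(F)F)[CH2:9][C:5](=O)[O:1]1`

I look at the groups first. C3 carries a trifluoromethyl group and an acetoxymethyl group. It is bonded in the ring to O1 and to the methylene carbon C9. C5 is a carbonyl carbon bonded to C9 and O1. The ring of the reactant has four atoms.

The step as drawn is `CC(=O)OC[C@:3]1(C(F)(F)F)[CH2:9][C:5](=O)[O:1]1>>CC(=O)OC[C:3](C(F)(F)F)=[O:1].O=[C:5]=[CH2:9]`. C9-C3 breaks and O1-C5 breaks. C3-O1 rises to a double bond, and C9-C5 rises to a double bond. The step drawn here, read from left to right, is a [2+2] cycloreversion of a beta-lactone to a ketene and a carbonyl compound.

What should this cost? The forecaster reasoned that opening the ring should help the forward direction. It thought the ketene would be an energy-rich product. The forecaster expected the new carbonyl at C3 to be electron-poor and poorly stabilised. The step should then be uphill overall in electronic energy. The forecaster expected the barrier to lie above that reaction energy. The forecaster reasoned that the trifluoromethyl group would pull density from C3 and lower the cost of breaking C9-C3. It thought this would take some of the edge off the barrier.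

I want the convention fixed before the first energy. Energies are given in electronic energy at ωB97M-V/def2-TZVP//B3LYP-D3(BJ)/def2-SVP in the gas phase, unless something else is named, and a barrier is counted from the reactant at its lowest located minimum.

Now I commit to the bare number. The calculation finds a barrier of 54.3 kcal/mol in electronic energy above the reactant at its lowest located minimum at ωB97M-V/def2-TZVP//B3LYP-D3(BJ)/def2-SVP in the gas phase. The blind forecast of 48.0 kcal/mol for the barrier in electronic energy above the reactant at its lowest located minimum at ωB97M-V/def2-TZVP//B3LYP-D3(BJ)/def2-SVP in the gas phase came out 6.3 kcal/mol too low.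

I move on to the other kinds of energy, one at a time. The vibrational ground state comes first, and here I get a barrier of 51.2 kcal/mol in electronic energy with zero-point energy above the reactant at its lowest located minimum at ωB97M-V/def2-TZVP//B3LYP-D3(BJ)/def2-SVP in the gas phase. Thermal terms come next, and the step shows a barrier of 51.6 kcal/mol in enthalpy above the reactant at its lowest located minimum at ωB97M-V/def2-TZVP//B3LYP-D3(BJ)/def2-SVP in the gas phase.

The free energy of activation is the free-energy difference between the saddle point and the reactant, the quantity that enters the rate of a step. For this step I have a barrier of 50.7 kcal/mol in free energy (harmonic, 1 atm) above the reactant at its lowest located minimum at ωB97M-V/def2-TZVP//B3LYP-D3(BJ)/def2-SVP in the gas phase. The low modes are my next question, and the answer is a barrier of 50.7 kcal/mol in free energy (low modes after Grimme, 1 atm) above the reactant at its lowest located minimum at ωB97M-V/def2-TZVP//B3LYP-D3(BJ)/def2-SVP in the gas phase. The standard state is the last choice, and I write down a barrier of 50.7 kcal/mol in free energy (harmonic, 1 M) above the reactant at its lowest located minimum at ωB97M-V/def2-TZVP//B3LYP-D3(BJ)/def2-SVP in the gas phase and a barrier of 50.7 kcal/mol in free energy (low modes after Grimme, 1 M) above the reactant at its lowest located minimum at ωB97M-V/def2-TZVP//B3LYP-D3(BJ)/def2-SVP in the gas phase.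

Now the zero of the count. The minimum at the reactant end of the path is a starting point of its own. From it I read a barrier of 54.2 kcal/mol in electronic energy above the minimum at the reactant end of the path at ωB97M-V/def2-TZVP//B3LYP-D3(BJ)/def2-SVP in the gas phase.

Last, I ask where the step leads. The path ends with a 31.4 kcal/mol reaction energy in electronic energy between the minima at the two ends of the path at ωB97M-V/def2-TZVP//B3LYP-D3(BJ)/def2-SVP in the gas phase. I also find a 29.5 kcal/mol reaction energy in electronic energy between the minima at the two ends of the path at B3LYP-D3(BJ)/def2-SVP in the gas phase. The step costs a 36.0 kcal/mol reaction energy in electronic energy between the separate, relaxed molecules of the two sides at ωB97M-V/def2-TZVP//B3LYP-D3(BJ)/def2-SVP in the gas phase. The blind forecast of 15.0 kcal/mol for the reaction energy in electronic energy between the separate, relaxed molecules of the two sides at ωB97M-V/def2-TZVP//B3LYP-D3(BJ)/def2-SVP in the gas phase came out 21.0 kcal/mol too low.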